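On the left of the board we have `O=C1CC[N+:6](=[CH2:1])[N-:7]1`. It is a five-membered ring with two neighbouring nitrogens. N7 carries the formal negative charge and sits next to the carbonyl carbon. N6 carries the formal positive charge, and outside the ring it holds the methylene end C1 by a double bond. The partner is `Brc1ccc([C:9]#[CH:4])cc1`. Its triple bond has two quite different ends: C4 is the terminal carbon with its one hydrogen, and C9 carries the phenyl ring with bromine at the para position. On the right we write `O=C1CC[N:6]2[CH2:1][CH:4]=[C:9](c3ccc(Br)cc3)[N:7]12`.

Let us read across the arrow. C1-C4 forms and N7-C9 forms, and a second five-membered ring closes, made of N6, C1, C4, C9 and N7. It shares both nitrogens with the old ring. C1-N6 drops to a single bond, and C4-C9 drops to a double bond. As drawn, from left to right, this step is a 1,3-dipolar cycloaddition of an azomethine imine to an alkyne.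

We have one set of structures to work with. The saddle point and the minima on both sides were optimised at B3LYP-D3(BJ)/def2-SVP, and every other level on our board is a single point on those structures. Two questions are open. How high is the saddle point over the separated molecules at each level? And how far from that first value does each of the others lie?

Unless something else is named, barriers are counted from the separated molecules and given in electronic energy, in the gas phase, at B3LYP-D3(BJ)/def2-SVP. We start a column on the board with a 3.0 kcal/mol barrier at B3LYP-D3(BJ)/def2-SVP in the gas phase, in electronic energy, above the separated molecules. The second row holds a 10.9 kcal/mol barrier at B3LYP/6-31G(d)//B3LYP-D3(BJ)/def2-SVP in the gas phase, in electronic energy, above the separated molecules. Beneath it we write a 7.3 kcal/mol barrier at B3LYP-D3(BJ)/def2-TZVP//B3LYP-D3(BJ)/def2-SVP in the gas phase, in electronic energy, above the separated molecules. A new name heads the remaining rows, and the fourth of them carries a 5.9 kcal/mol barrier at M06-2X/6-31G(d)//B3LYP-D3(BJ)/def2-SVP in the gas phase, in electronic energy, above the separated molecules. The fifth row carries a 10.0 kcal/mol barrier at M06-2X/def2-TZVP//B3LYP-D3(BJ)/def2-SVP in the gas phase, in electronic energy, above the separated molecules.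

Now the two ends of the path, in a second column with the rows in the same order. We open it with a reaction energy of -60.1 kcal/mol at B3LYP-D3(BJ)/def2-SVP in the gas phase, in electronic energy, between the separate, relaxed molecules of the two sides. The second row has a reaction energy of -51.4 kcal/mol at B3LYP/6-31G(d)//B3LYP-D3(BJ)/def2-SVP in the gas phase, in electronic energy, between the separate, relaxed molecules of the two sides. In the third we write a reaction energy of -50.4 kcal/mol at B3LYP-D3(BJ)/def2-TZVP//B3LYP-D3(BJ)/def2-SVP in the gas phase, in electronic energy, between the separate, relaxed molecules of the two sides. The fourth row holds a reaction energy of -62.0 kcal/mol at M06-2X/6-31G(d)//B3LYP-D3(BJ)/def2-SVP in the gas phase, in electronic energy, between the separate, relaxed molecules of the two sides. The column closes with a reaction energy of -54.5 kcal/mol at M06-2X/def2-TZVP//B3LYP-D3(BJ)/def2-SVP in the gas phase, in electronic energy, between the separate, relaxed molecules of the two sides.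

We return to the barriers and take the step from the top row to each of the others, keeping our order. For the second row, from B3LYP-D3(BJ)/def2-SVP to B3LYP/6-31G(d)//B3LYP-D3(BJ)/def2-SVP the barrier, counted from the separated molecules, rises by 7.9 kcal/mol; both barriers are in electronic energy in the gas phase. For the third row, from B3LYP-D3(BJ)/def2-SVP to B3LYP-D3(BJ)/def2-TZVP//B3LYP-D3(BJ)/def2-SVP the barrier, counted from the separated molecules, rises by 4.3 kcal/mol; both barriers are in electronic energy in the gas phase. For the fourth row, from B3LYP-D3(BJ)/def2-SVP to M06-2X/6-31G(d)//B3LYP-D3(BJ)/def2-SVP the barrier, counted from the separated molecules, rises by 2.9 kcal/mol; both barriers are in electronic energy in the gas phase. And for the fifth row, from B3LYP-D3(BJ)/def2-SVP to M06-2X/def2-TZVP//B3LYP-D3(BJ)/def2-SVP the barrier, counted from the separated molecules, rises by 7.0 kcal/mol; both barriers are in electronic energy in the gas phase.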